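`c1coc(-c2cc[n:6]cc2)c1.C[C:3](=[O:5])[O:2][OH:8]`

Look at what stands on the reacting atoms. N6 is the ring nitrogen of `c1coc(-c2cc[n:6]cc2)c1`, and the carbon opposite it carries a furan ring. The peracid `C[C:3](=[O:5])[O:2][OH:8]` has H8 on O8, O8 joined to O2, and O2 on C3; C3 also holds a methyl group and a double bond to O5. Here is the whole step as drawn: `c1coc(-c2cc[n:6]cc2)c1.C[C:3](=[O:5])[O:2][OH:8]>>c1coc(-c2cc[n+:6]([O-:8])cc2)c1.C[C:3]([OH:5])=[O:2]`.

The step drawn here, read from left to right, is an oxidation of a pyridine at nitrogen to its N-oxide by a peracid.

Read the changes off the drawing: N6-O8 and H8-O5 form, O8-H8 and O8-O2 break, and O2-C3 gains double-bond character while C3-O5 drops to a single bond.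

What would you expect from the structures alone? The forecaster pictured the lone pair on N6 attacking O8 and displacing an acetate fragment in one concerted motion. The forecaster argued that the furan ring should donate electron density and make N6 somewhat more nucleophilic. It reasoned that the weak O8-O2 bond should keep the transfer facile. The forecaster reasoned that swapping that weak bond for a strong nitrogen-oxygen bond should make the step strongly downhill, and that the furan ring should further stabilise the dipolar product.

So how high is the climb? One convention first: unless something else is named, an energy here is an electronic energy at ωB97M-V/def2-TZVP on geometries from B3LYP-D3(BJ)/def2-SVP in the gas phase, and a barrier is counted from the separated molecules. The calculation finds a 22.4 kcal/mol barrier in electronic energy above the separated molecules at ωB97M-V/def2-TZVP//B3LYP-D3(BJ)/def2-SVP in the gas phase. The blind forecast of 14.0 kcal/mol for the barrier in electronic energy above the separated molecules at ωB97M-V/def2-TZVP//B3LYP-D3(BJ)/def2-SVP in the gas phase was 8.4 kcal/mol too low.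

You can quote that same saddle point in other ways. With zero-point energy you have a 22.1 kcal/mol barrier in electronic energy with zero-point energy above the separated molecules at ωB97M-V/def2-TZVP//B3LYP-D3(BJ)/def2-SVP in the gas phase. Enthalpy comes next, with a 22.2 kcal/mol barrier in enthalpy above the separated molecules at ωB97M-V/def2-TZVP//B3LYP-D3(BJ)/def2-SVP in the gas phase.

The free energy of activation is the free-energy difference between the saddle point and the starting molecules, the quantity that enters the rate constant. Here you find a 32.0 kcal/mol barrier in free energy (harmonic, 1 atm) above the separated molecules at ωB97M-V/def2-TZVP//B3LYP-D3(BJ)/def2-SVP in the gas phase. Change the treatment of the low modes and you meet a 34.3 kcal/mol barrier in free energy (low modes after Grimme, 1 atm) above the separated molecules at ωB97M-V/def2-TZVP//B3LYP-D3(BJ)/def2-SVP in the gas phase. And the standard state? Switching it gives a 30.2 kcal/mol barrier in free energy (harmonic, 1 M) above the separated molecules at ωB97M-V/def2-TZVP//B3LYP-D3(BJ)/def2-SVP in the gas phase. With the low modes treated as just above, you get a 32.4 kcal/mol barrier in free energy (low modes after Grimme, 1 M) above the separated molecules at ωB97M-V/def2-TZVP//B3LYP-D3(BJ)/def2-SVP in the gas phase.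

Now keep the geometries and change the method. The barrier in electronic energy above the separated molecules in the gas phase, always with the saddle point and the minima on both sides as optimised at B3LYP-D3(BJ)/def2-SVP, comes to 11.7 kcal/mol at B3LYP-D3(BJ)/def2-SVP, 15.3 kcal/mol at PBE0-D3(BJ)/def2-SVP, 16.9 kcal/mol at PBE0-D3(BJ)/def2-TZVP and 22.4 kcal/mol at ωB97M-V/def2-TZVP. Taken one at a time, going from B3LYP-D3(BJ)/def2-SVP to PBE0-D3(BJ)/def2-SVP//B3LYP-D3(BJ)/def2-SVP, in electronic energy in the gas phase, raises the barrier, counted from the separated molecules, by 3.6 kcal/mol. Likewise, going from B3LYP-D3(BJ)/def2-SVP to PBE0-D3(BJ)/def2-TZVP//B3LYP-D3(BJ)/def2-SVP, in electronic energy in the gas phase, raises the barrier, counted from the separated molecules, by 5.2 kcal/mol.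

Last, put a continuum around the molecules. Going from the gas phase to a conductor-like polarizable continuum model of acetonitrile at B3LYP-D3(BJ)/def2-SVP, in electronic energy, lowers the barrier, counted from the separated molecules, by 4.8 kcal/mol, while going from the gas phase to the SMD (solvation model based on density) continuum model of acetonitrile at B3LYP-D3(BJ)/def2-SVP, in electronic energy, lowers the barrier, counted from the separated molecules, by 3.3 kcal/mol. Going from the gas phase to a conductor-like polarizable continuum model of toluene at B3LYP-D3(BJ)/def2-SVP, in electronic energy, lowers the barrier, counted from the separated molecules, by 2.5 kcal/mol, while going from the gas phase to the SMD (solvation model based on density) continuum model of toluene at B3LYP-D3(BJ)/def2-SVP, in electronic energy, lowers the barrier, counted from the separated molecules, by 2.0 kcal/mol.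

Where does the step lead? You arrive at a reaction energy of -21.6 kcal/mol in electronic energy between the separate, relaxed molecules of the two sides at ωB97M-V/def2-TZVP//B3LYP-D3(BJ)/def2-SVP in the gas phase. The blind forecast of -45.0 kcal/mol for the reaction energy in electronic energy between the separate, relaxed molecules of the two sides at ωB97M-V/def2-TZVP//B3LYP-D3(BJ)/def2-SVP in the gas phase was 23.4 kcal/mol too low. The path itself has a reaction energy of -26.7 kcal/mol in electronic energy between the minima at the two ends of the path at ωB97M-V/def2-TZVP//B3LYP-D3(BJ)/def2-SVP in the gas phase. The calculation also holds a reaction energy of -29.3 kcal/mol in electronic energy between the minima at the two ends of the path at B3LYP-D3(BJ)/def2-SVP in the gas phase.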